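The bonds to be made and broken are read off the named atoms of the reaction as drawn: `C1CC[Se:4]C1.Clc1ccc([C:5](=[O:8])[O:1][OH:6])cc1>>C1CC[Se:4](=[O:6])C1.Clc1ccc([C:5]([OH:8])=[O:1])cc1`. As drawn, from left to right, this step is an oxidation of a selenide to the selenoxide by a peracid. Se4-O6 and H6-O8 are the new bonds of the product side, and O6-H6 and O6-O1 are the bonds gone from it. Two molecules stand on the left. The selenide is tetrahydroselenophene, a saturated five-membered ring of four methylene groups and one selenium atom. The peracid is para-chloroperoxybenzoic acid, a benzene ring with a chlorine atom para to the carbon that bears the peroxy acid group. In that group C5 carries O8 as a carbonyl oxygen and is joined to O1 by a single bond; O1 is joined to O6, and O6 carries H6. On this side Se4 has two carbon neighbours and no oxygen. Two molecules stand on the right as well. The selenoxide has O6 on Se4, drawn with a double bond, beside the two carbon neighbours of Se4. The other product is para-chlorobenzoic acid, in which O8 carries the former H6 as the hydroxyl oxygen and O1 is the carbonyl oxygen. O6 leaves O1 and passes to Se4, and H6 leaves O6 and passes to O8. C5-O8 drops to a single bond, and O1-C5 rises to a double bond. The comparison is of electronic energies in the gas phase; the geometries come from B3LYP-D3(BJ)/def2-SVP and stay the same at both levels; each reaction energy is taken between the separate, relaxed molecules of the two sides. For this step the calculation gives a reaction energy of -25.2 kcal/mol at B3LYP-D3(BJ)/def2-SVP and of -30.8 kcal/mol at ωB97M-V/def2-TZVP; that is a shift of -5.6 kcal/mol. For this class (36 counted steps), the shift has a median of -5.4 kcal/mol, eight of ten from -6.0 kcal/mol to -4.1 kcal/mol; this step, one of those counted, lies inside that span. As to a further step of the class, the estimate of the reaction energy at ωB97M-V/def2-TZVP is the value at B3LYP-D3(BJ)/def2-SVP less 5.4 kcal/mol, give or take 1.3 kcal/mol (how far the span above reaches from its median); the margin is on the shift between the two levels alone, not on how accurate either level is. Worked on this step, -25.2 kcal/mol less 5.4 kcal/mol makes -30.6 kcal/mol; the calculation at ωB97M-V/def2-TZVP has -30.8 kcal/mol, 0.2 kcal/mol away, inside the margin.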